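How close can someone get to this barrier and this transition state from the drawing alone?

Let us begin with what the forecaster had. It could see the structures, the bonds that change, the level and the medium, and it could see no number from the calculation. The reactant is `N#CC[C:5]1=[CH:3][CH2:7][O:6][C:1](=O)[CH2:2]1`, and it gives the diene `[CH2:7]=[CH:3][C:5](=[CH2:2])CC#N` and carbon dioxide, `O=[C:1]=[O:6]`. Its six-membered ring runs C5, C3, C7, O6, C1, C2 and back to C5. C5 carries the cyanomethyl group and a double bond to C3, and C1 carries the carbonyl oxygen. Two bonds break, C2-C1 and C7-O6. The atoms C1 and O6 leave as carbon dioxide, with O6-C1 rising to a double bond. In the remaining chain, C3-C7 and C2-C5 each rise to a double bond, and C5-C3 drops to a single bond.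

Now follow the forecaster's thinking from there. The forecaster judged that the two breaking bonds would differ. The forecaster expected C7-O6 to be the more stretched of the two. It reasoned that this allylic bond should be helped by the neighbouring double bond. It also thought that the oxygen should gain lone-pair stabilisation as it turned into an oxygen of carbon dioxide. C2-C1 was expected to stretch less, and the forecaster pictured the carbonyl carbon starting to straighten toward a linear shape. Both bonds should be partly broken at the transition state with the fragments still bound, and the forecaster concluded that the transition state would be central. For the barrier, the forecaster thought that the release of carbon dioxide should be strongly favourable, and it reasoned that this should ease the climb. It also argued that ordinary strong sigma bonds would still have to break. The forecaster guessed a figure for each of the two lengths and for the barrier.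

Now we can go through the calculation one item at a time, and you can check each guess as we reach it.

Take the carbon-carbon bond. The optimised structures have C2-C1 measuring 1.52 Å at the reactant end of the path, then C2-C1 measuring 1.78 Å at the transition state. The forecast of 2.05 Å for C2-C1 was 0.27 Å too long.

Next comes the carbon-oxygen bond, with C7-O6 measuring 1.43 Å at the reactant end of the path, then C7-O6 measuring 2.20 Å at the transition state. The forecast of 2.25 Å for C7-O6 was 0.05 Å too long, which counts as a hit.

Lengths alone give only part of the answer. How far have the bonds come by the saddle point? Charges are IAO charges and bond orders are Wiberg bond orders in the IAO basis, at B3LYP-D3(BJ)/def2-SVP. The calculation has a bond order of 0.61 for C2-C1 at the transition state and a bond order of 0.28 for C7-O6. Around the ring stand a bond order of 1.28 for C2-C5, a bond order of 1.51 for C3-C7 and a bond order of 1.53 for O6-C1. The sixth changing bond has a bond order of 1.38 for C5-C3.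

Put those bond orders on a scale from reactant to product. C2-C1 has made 37% of its change in bond order, while C7-O6 has made 71% of its change in bond order. On average the two breaking bonds stand at 54% of their change in bond order. The blind forecast that the transition state would be central holds: the saddle point is central. Along the path the bonds change in one stage. On the sequence of events, along the path C7-O6 changes before C2-C1.

That leaves the height of the climb, and here we should fix the convention with care. Unless something else is named, an energy here is an electronic energy at ωB97M-V/def2-TZVP on geometries from B3LYP-D3(BJ)/def2-SVP in the gas phase, and a barrier is counted from the reactant at its lowest located minimum. For this step the calculation arrives at a barrier in electronic energy above the reactant at its lowest located minimum at ωB97M-V/def2-TZVP//B3LYP-D3(BJ)/def2-SVP in the gas phase that comes to 45.7 kcal/mol. The blind forecast of 42.0 kcal/mol for the barrier in electronic energy above the reactant at its lowest located minimum at ωB97M-V/def2-TZVP//B3LYP-D3(BJ)/def2-SVP in the gas phase was 3.7 kcal/mol too low.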